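Two bonds have to break in `COC(=O)[C:1]1=[C:2](c2ccccc2)[CH2:6][O:8][C:7](=O)[CH2:4]1>>COC(=O)[C:1]([C:2](c1ccccc1)=[CH2:6])=[CH2:4].O=[C:7]=[O:8]`: C4-C7 and C6-O8. The step drawn here, read from left to right, is a retro-hetero-Diels-Alder loss of carbon dioxide from a 3,6-dihydro-2-pyranone to a diene.

The reactant `COC(=O)[C:1]1=[C:2](c2ccccc2)[CH2:6][O:8][C:7](=O)[CH2:4]1` is a six-membered ring with one oxygen in it, O8. Going round from C1, the ring atoms are C2, C6, O8, C7 and C4, and C4 is joined back to C1. The ring holds one carbon-carbon double bond, C1-C2, and a substituent sits on each end of it: C1 carries the methyl ester group and C2 carries a phenyl group. C6 is a methylene carbon with two hydrogens, bonded to C2 and to O8. C4 is also a methylene carbon with two hydrogens, bonded to C1 and to C7. C7 is the carbonyl carbon of the ring's own ester link: it has a doubly bonded oxygen outside the ring and single bonds to O8 and C4.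

The two bonds that break flank the atom pair O8 and C7, and this pair comes out of the ring as one unit. O8-C7 rises to a double bond, and C7 now bears two doubly bonded oxygens in the carbon dioxide `O=C=O`. The ring is gone from the other product, the open-chain diene `[CH2:4]=[C:1]([C:2](=[CH2:6])c1ccccc1)C(=O)OC`. C4-C1 rises to a double bond, C2-C6 rises to a double bond, and C1-C2 drops to a single bond. C4 and C6 are now the two methylene ends of the diene, and the methyl ester and phenyl groups stand on its two inner carbons.

On geometries from B3LYP-D3(BJ)/def2-SVP throughout: electronic energies in the gas phase, with barriers from the reactant at its lowest located minimum. 45.2 kcal/mol at B3LYP/def2-SVP, 43.8 kcal/mol at B3LYP-D3(BJ)/def2-SVP: this step's barrier moves by -1.4 kcal/mol between the two. The 476 steps of its class computed alike show -1.0 kcal/mol in the median for that change, eight of ten between -1.7 kcal/mol and -0.1 kcal/mol: this step lies inside that span. Add the class's median to a barrier at B3LYP/def2-SVP: in eight of ten or more of these steps the sum lay within 0.9 kcal/mol of the barrier at B3LYP-D3(BJ)/def2-SVP; on a next step of the class allow for as much. This step's own sum, 44.2 kcal/mol, misses its barrier at B3LYP-D3(BJ)/def2-SVP by 0.4 kcal/mol: within the allowance.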